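`C[C:4](C)=[C:5]=O.Cl[C:7]#[CH:1]>>C[C:4]1(C)[C:5](=O)[C:7](Cl)=[CH:1]1`

`C[C:4](C)=[C:5]=O.FC(F)[C:7]#[CH:1]>>C[C:4]1(C)[C:5](=O)[C:7](C(F)F)=[CH:1]1`

Read from left to right, both reactions drawn here are of one class: each is a [2+2] cycloaddition of a ketene with an alkyne to a cyclobutenone.

One substituent is all that changes between the two drawings: the chloro member has a chlorine on C7, and the difluoromethyl member has a difluoromethyl group there, a carbon bearing two fluorines and one hydrogen. The rest is common to both. In the ketene, C4 bears two methyl groups and is double-bonded to C5, which is also double-bonded to oxygen. The alkyne is terminal: C7 is triple-bonded to C1, and C1 bears a hydrogen.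

Two bonds form in each reaction: C4-C1 and C5-C7. No bond breaks outright. C4-C5 drops to a single bond, and C7-C1, triple in the alkyne, is drawn double in the product. The changed group sits directly on C7, one of the reacting atoms.

Each product is a four-membered ring holding a ketone and one ring double bond. Around that ring run C4 with its two methyl groups, the carbonyl carbon C5, C7 with its substituent, and C1 with its hydrogen.

The numbers compared are barriers at B3LYP-D3(BJ)/def2-SVP in the gas phase; both members' barriers are counted from the separated molecules; each structure is optimised at B3LYP-D3(BJ)/def2-SVP, and the harmonic frequencies are computed on it at the same level; a gap is called only where it is larger than 1.0 kcal/mol; a zero-point-corrected energy holds the electronic energy and the zero-point energy of the harmonic vibrations.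

The chloro member comes to a barrier of 24.1 kcal/mol in electronic energy, the difluoromethyl member to one of 21.1 kcal/mol: the two lie 3.0 kcal/mol apart, and the difluoromethyl member has the lower barrier.

The chloro member's barrier stands at 23.8 kcal/mol and the difluoromethyl member's at 21.0 kcal/mol in the zero-point-corrected energy; the gap is 2.8 kcal/mol, and the lower barrier is the difluoromethyl member's.

The barriers move by -0.3 kcal/mol for the chloro member and by -0.1 kcal/mol for the difluoromethyl member between electronic energy and the zero-point-corrected energy: the gap (the difluoromethyl member's barrier less the chloro member's) goes from -3.0 kcal/mol to -2.8 kcal/mol and so moves by 0.2 kcal/mol.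

Among 60 counted pairs that 53 reactions of the class form, a single barrier moves by a median of 0.4 kcal/mol, the gap of a pair by a median of 0.2 kcal/mol, signs left aside; eight of ten gaps stay within 0.4 kcal/mol; 50 of the pairs have a gap that is called in electronic energy: in the zero-point-corrected energy the order is kept in 47 of these, turned round in none and too close to call in 3; the count takes in this pair too.

When a further pair of the class is taken up, the gap in electronic energy stands for the gap in the zero-point-corrected energy, give or take 0.4 kcal/mol in eight cases of ten; a single barrier is another matter: its median move, 0.4 kcal/mol, is at least twice the gap's, 0.2 kcal/mol; these numbers leave aside how near the harmonic treatment comes to the truth.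

The gap of this pair moves by 0.2 kcal/mol, which lies within the 0.4 kcal/mol that covers eight cases of ten; the order of the two holds, with the difluoromethyl member the lower in electronic energy as in the zero-point-corrected energy.

How often such an estimate holds was counted on some computed cases of the class; for further cases it may hold less often.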